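One bond has to be made and one broken in `C[C:9](=[S:7])[O:4][c:8]1cccc(-c2ccoc2)c1>>C[C:9]([S:7][c:8]1cccc(-c2ccoc2)c1)=[O:4]`: C8-S7 forms and C8-O4 breaks. In the reactant O4 links C9 to C8 and S7 is bound to C9 alone. In the product S7 links C9 to C8 and O4 is bound to C9 alone. C8 belongs to the benzene ring, which also carries a furan ring, and C9 carries the methyl group. O4-C9 rises to a double bond and C9-S7 drops to a single bond.

The step drawn here, read from left to right, is a 1,3 shift of an aryl group from oxygen to sulfur in O-aryl thiono compounds.

Where do the structures of this step come from? The saddle point and the minima on both sides were optimised at B3LYP-D3(BJ)/def2-SVP in the gas phase. Every further level named below is a single point on those structures.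

Three questions stay open. How high does the saddle point stand above the reactant? What does each single point make of that barrier? What happens to the energy of the product?

The barrier comes in first. The setting, unless another is named: electronic energy, B3LYP-D3(BJ)/def2-SVP, the gas phase, with a barrier measured from the reactant at its lowest located minimum. On the optimised structures the calculation arrives at a barrier that comes to 41.9 kcal/mol above the reactant at its lowest located minimum, in electronic energy at B3LYP-D3(BJ)/def2-SVP in the gas phase.

What do the single points say of the same saddle point? The opening one, with a compact basis set, brings a barrier that comes to 47.8 kcal/mol above the reactant at its lowest located minimum, in electronic energy at M06-2X/6-31G(d)//B3LYP-D3(BJ)/def2-SVP in the gas phase. Its partner of the same name, with another basis set, brings a barrier that comes to 46.0 kcal/mol above the reactant at its lowest located minimum, in electronic energy at M06-2X/6-311+G(d,p)//B3LYP-D3(BJ)/def2-SVP in the gas phase. Next in line stands a barrier that comes to 40.9 kcal/mol above the reactant at its lowest located minimum, in electronic energy at PBE0-D3(BJ)/def2-TZVP//B3LYP-D3(BJ)/def2-SVP in the gas phase. The final pair again shares a name: one member comes out with a barrier that comes to 46.3 kcal/mol above the reactant at its lowest located minimum, in electronic energy at ωB97X-D/def2-SVP//B3LYP-D3(BJ)/def2-SVP in the gas phase, and the other with a barrier that comes to 44.4 kcal/mol above the reactant at its lowest located minimum, in electronic energy at ωB97X-D/def2-TZVP//B3LYP-D3(BJ)/def2-SVP in the gas phase.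

Now the product end of the path, taken in the same sequence. The geometry's own level yields a reaction energy of -11.1 kcal/mol between the reactant and the product, each at its lowest located minimum, in electronic energy at B3LYP-D3(BJ)/def2-SVP in the gas phase. The opening pair of single points yields a reaction energy of -8.8 kcal/mol between the reactant and the product, each at its lowest located minimum, in electronic energy at M06-2X/6-31G(d)//B3LYP-D3(BJ)/def2-SVP in the gas phase and a reaction energy of -11.0 kcal/mol between the reactant and the product, each at its lowest located minimum, in electronic energy at M06-2X/6-311+G(d,p)//B3LYP-D3(BJ)/def2-SVP in the gas phase. The single point that stands alone yields a reaction energy of -13.5 kcal/mol between the reactant and the product, each at its lowest located minimum, in electronic energy at PBE0-D3(BJ)/def2-TZVP//B3LYP-D3(BJ)/def2-SVP in the gas phase. The final pair yields a reaction energy of -10.5 kcal/mol between the reactant and the product, each at its lowest located minimum, in electronic energy at ωB97X-D/def2-SVP//B3LYP-D3(BJ)/def2-SVP in the gas phase and a reaction energy of -12.8 kcal/mol between the reactant and the product, each at its lowest located minimum, in electronic energy at ωB97X-D/def2-TZVP//B3LYP-D3(BJ)/def2-SVP in the gas phase.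

How far does each barrier lie from the number of the geometry's own level? The sequence stays as it was. From B3LYP-D3(BJ)/def2-SVP to M06-2X/6-31G(d)//B3LYP-D3(BJ)/def2-SVP the barrier, counted from the reactant at its lowest located minimum, rises by 5.9 kcal/mol; both barriers are in electronic energy in the gas phase. For the partner of that level, from B3LYP-D3(BJ)/def2-SVP to M06-2X/6-311+G(d,p)//B3LYP-D3(BJ)/def2-SVP the barrier, counted from the reactant at its lowest located minimum, rises by 4.1 kcal/mol; both barriers are in electronic energy in the gas phase. Turning to the final pair, from B3LYP-D3(BJ)/def2-SVP to ωB97X-D/def2-SVP//B3LYP-D3(BJ)/def2-SVP the barrier, counted from the reactant at its lowest located minimum, rises by 4.4 kcal/mol; both barriers are in electronic energy in the gas phase. Its other member completes the account: from B3LYP-D3(BJ)/def2-SVP to ωB97X-D/def2-TZVP//B3LYP-D3(BJ)/def2-SVP the barrier, counted from the reactant at its lowest located minimum, rises by 2.5 kcal/mol; both barriers are in electronic energy in the gas phase.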